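The bonds to be made and broken can be read from the drawing of this step: `C[c:3]1o[c:2](O)[cH:5][c:9]1O>>C[C:3]12O[C:2]1(O)[CH:5]=[C:9]2O`. The bonds that change in this step: a carbon-carbon bond forms, an aromatic carbon-carbon bond becomes a double bond, two aromatic carbon-carbon bonds become single bonds and two aromatic carbon-oxygen bonds become single bonds; the members of its class, steps that start from one molecule, drawn from a public data set and recomputed here, share this pattern. Membership goes by the changing bonds and by which of them share an atom, not by what else the molecule bears; the largest member has 10 non-hydrogen atoms. Start with C2-C3, the one bond that has to be made: in the reactant both carbons are bonded to the ring oxygen and have no direct link to each other. No bond has to be broken outright. The other three changes are changes of order: C2-C5 drops to a single bond, C3-C9 drops to a single bond, and C9-C5 rises to a double bond. The reactant is a furan, a five-membered ring of one oxygen and four carbons, and from the oxygen the ring runs through C2, C5, C9 and C3. C2 carries a hydroxyl group, C5 a hydrogen, C9 a second hydroxyl group and C3 a methyl group. The product has two new rings that share the C2-C3 bond: a three-membered ring of C2, C3 and the oxygen, and a four-membered ring of C2, C3, C9 and C5. C2 now bears the oxygen, a hydroxyl group, C3 and C5, and C3 bears the oxygen, a methyl group, C2 and C9. The double bond of the product joins C5, which bears a hydrogen, to C9, which bears a hydroxyl group. B3LYP-D3(BJ)/def2-SVP for energies, geometries and harmonic frequencies alike, an ideal gas at 298.15 K and 1 atm; in this class one molecule passes through the saddle point, and barriers count from the minimum at the reactant end of the path. To the electronic barrier are added the changes in zero-point energy and thermal enthalpy and the entropy term, which is minus the temperature times the change in entropy. In free energy the barrier of this step reads 79.2 kcal/mol, in electronic energy 80.2 kcal/mol: they differ by the correction, -1.0 kcal/mol. -2.7 kcal/mol is the median correction over 57 of the class's steps, and -3.5 kcal/mol to -1.8 kcal/mol holds four in five of them; the step told here lies over that range. A margin of 0.9 kcal/mol around the electronic barrier less 2.7 kcal/mol took in at least four in five of these steps: keep it for a further step. Tried on this step: 80.2 kcal/mol with 2.7 kcal/mol taken off comes to 77.5 kcal/mol; the calculation gives 79.2 kcal/mol: 1.7 kcal/mol off, outside the margin.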